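I start with what is drawn. `C/[N:9]=[C:3](\C(F)(F)F)[O:7][c:1]1ccc(Cl)cc1>>C[N:9]([C:3](C(F)(F)F)=[O:7])[c:1]1ccc(Cl)cc1` On the left, C3 carries the trifluoromethyl group, a double bond to N9 and a single bond to O7. N9 carries a methyl group. O7 is bonded to C1, a carbon of a six-membered benzene ring, and a chlorine sits on the ring carbon opposite C1. On the right, C1 is bonded to N9, and N9 now holds three groups: the methyl group, the ring and C3. O7 is a carbonyl oxygen on C3, which keeps its trifluoromethyl group. So the ring has passed from oxygen to nitrogen. As drawn, from left to right, this step is a Chapman rearrangement.

Now I list the bonds. C1-N9 forms. C1-O7 breaks. O7-C3 rises to a double bond. C3-N9 drops to a single bond.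

Three questions are open. How high is the saddle point of this step? How far does that number differ from one level to the next? And what does each level give for the reaction energy?

The saddle point and the minima on both sides were optimised at B3LYP-D3(BJ)/def2-SVP. Every other level is a single point on those geometries.

I fix the convention here: energies are given in electronic energy at B3LYP-D3(BJ)/def2-SVP in the gas phase, unless something else is named, and a barrier is counted from the reactant at its lowest located minimum. I begin with the level of the geometries. The calculation gives a barrier in electronic energy above the reactant at its lowest located minimum at B3LYP-D3(BJ)/def2-SVP in the gas phase that comes to 43.9 kcal/mol. For the two ends of the step I write down a reaction energy in electronic energy between the separate, relaxed molecules of the two sides at B3LYP-D3(BJ)/def2-SVP in the gas phase that comes to -21.5 kcal/mol.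

Next comes the same functional with the dispersion term taken away. I note a barrier in electronic energy above the reactant at its lowest located minimum at B3LYP/def2-SVP//B3LYP-D3(BJ)/def2-SVP in the gas phase that comes to 44.4 kcal/mol. The two ends now stand at a reaction energy in electronic energy between the separate, relaxed molecules of the two sides at B3LYP/def2-SVP//B3LYP-D3(BJ)/def2-SVP in the gas phase that comes to -19.2 kcal/mol. At B3LYP-D3(BJ)/def2-SVP, in electronic energy, the D3(BJ) dispersion term moves the barrier, counted from the reactant at its lowest located minimum, by 0.5 kcal/mol, which counts as about the same.

I turn to a second functional and keep the basis set. My next barrier is a barrier in electronic energy above the reactant at its lowest located minimum at ωB97X-D/def2-SVP//B3LYP-D3(BJ)/def2-SVP in the gas phase that comes to 45.7 kcal/mol. Beside it I put a reaction energy in electronic energy between the separate, relaxed molecules of the two sides at ωB97X-D/def2-SVP//B3LYP-D3(BJ)/def2-SVP in the gas phase that comes to -23.2 kcal/mol. Set against B3LYP-D3(BJ)/def2-SVP, ωB97X-D/def2-SVP//B3LYP-D3(BJ)/def2-SVP raises the barrier, counted from the reactant at its lowest located minimum, by 1.8 kcal/mol, both in electronic energy in the gas phase.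

One change is left, the basis set. I keep this second functional. The calculation now has a barrier in electronic energy above the reactant at its lowest located minimum at ωB97X-D/6-311+G(d,p)//B3LYP-D3(BJ)/def2-SVP in the gas phase that comes to 43.9 kcal/mol. For the two ends I take a reaction energy in electronic energy between the separate, relaxed molecules of the two sides at ωB97X-D/6-311+G(d,p)//B3LYP-D3(BJ)/def2-SVP in the gas phase that comes to -23.5 kcal/mol. Set against B3LYP-D3(BJ)/def2-SVP, ωB97X-D/6-311+G(d,p)//B3LYP-D3(BJ)/def2-SVP moves the barrier, counted from the reactant at its lowest located minimum, by 0.0 kcal/mol, which counts as about the same, both in electronic energy in the gas phase.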